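A: Read the structures: `COc1cc(C)c(Cl)c(C)c1C(=O)/C=C/c1cc[c:3]([O-:9])c(OC)c1.[CH3:8][Br:7]>>COc1cc(C)c(Cl)c(C)c1C(=O)/C=C/c1cc[c:3]([O:9][CH3:8])c(OC)c1.[Br-:7]`. In the substrate O9 bears the negative charge and sits on ring carbon C3. The ring carbon next to C3 carries a methoxy group. Opposite C3 the ring bears an alkene joined to a ketone. In the bromomethane, C8 carries three hydrogens and Br7.

B: And the other side?

A: There O9 is bonded to both C3 and C8, and the negative charge sits on the bromide ion. O9-C8 forms and C8-Br7 breaks. The drawing shows a substitution of halide by an aryloxide.

B: How high is the saddle point between the two sides? Is that one number or several? And what is it measured against?

A: For this step, the scale is gas-phase electronic energy, from the separate molecules, where nothing else is named. The source of coordinates and energies is OrbMol v2, a neural network potential. The calculation gives the step a barrier that comes to 6.3 kcal/mol above the separate molecules, in electronic energy. One starting conformer lies behind the barrier.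

B: That is the bare electronic energy. What happens in free energy?

A: On the scale of free energy (Grimme's treatment of low modes, 1 atm and 298 K), the barrier from the separated molecules lies 12.2 kcal/mol above its value in electronic energy. In the calculation the step has a barrier that comes to 18.5 kcal/mol above the isolated molecules, in free energy.

B: And what does the treatment of low modes after Grimme do?

A: Each vibration's entropy lies between that of a harmonic oscillator and that of a free rotor, and the softer the vibration, the closer to the rotor; zero-point energy and enthalpy stay harmonic.

B: Now the zero. What if the count begins with the two partners lying together?

A: The saddle point then has a barrier that comes to 14.2 kcal/mol above the complex of both partners, in electronic energy. The electronic barrier is 7.9 kcal/mol higher from the partners' complex than from the separate molecules. In free energy the same saddle point has a barrier that comes to 16.3 kcal/mol above the partners' complex, in free energy. The potential was fitted to ωB97M-V with def2-TZVPD.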